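Let us put `C[CH2:4][C:9](=O)/[C:6](N)=[CH:5]/N` on the board and read it as drawn. C9 is the carbonyl carbon; it carries the oxygen, the ethyl group through its methylene carbon C4, and the alkene carbon C6. C6 bears an amino group and is doubly bonded to C5, which carries a hydrogen and a second amino group. On the right we draw `C[CH2:4][C@H:5](N)[C:6](N)=[C:9]=O`. There the ethyl group sits on C5, which is now a saturated carbon with its amino group, and C6 and C9 are joined by a double bond that runs on into the carbon-oxygen double bond.

What has to happen can be read off the two drawings. C4-C9 breaks. C4-C5 forms. C9-C6 rises to a double bond, and C6-C5 drops to a single bond. No hydrogen changes its place. The four reacting atoms C4, C9, C6 and C5 form a ring of four atoms at the transition state.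

What would one expect without any number? The forecaster reasoned that a saturated carbon would have to bridge the two ends of a three-carbon unit with poor overlap. It reasoned that a primary alkyl group should have no orbital to help in that bridging position. The amino groups were thought to help the new bond somewhat, but the forecaster argued that they also stabilise a conjugation that would be destroyed on the way. From this the forecaster concluded that the barrier should be high. The forecaster pictured the product lying above the reactant, so the transition state should come late. It expected the loosening of C4-C9 to lead and the making of C4-C5 to lag, since the cost should lie in freeing the ethyl group. Even so, the forecaster thought of both events as one continuous movement that would pass through no intermediate.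

Now we walk the computed path. Two conventions before we start: unless something else is named, an energy here is an electronic energy at B3LYP-D3(BJ)/def2-SVP in the gas phase, and a barrier is counted from the minimum at the reactant end of the path; and the charges are IAO charges and the bond orders are of Wiberg's kind, in the IAO basis.

We go straight to the top and look at where C4 stands between its two partners. In the calculation, 48% into the stretch of the path in which the bonds change, the electronic energy at B3LYP-D3(BJ)/def2-SVP in the gas phase stands at 75.9 kcal/mol above the minimum at the reactant end of the path; C4-C5 is 2.18 Å long (bond order 0.39), C4-C9 is 2.13 Å long (0.36). That is the saddle point itself: the transition state comes at 48% of the stretch of the path in which the bonds change. On its position, the blind forecast that the transition state would be late does not hold: judged by how far the bond changes have come, the transition state is central.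

How high is that? The path's own level yields a 75.9 kcal/mol barrier in electronic energy above the minimum at the reactant end of the path at B3LYP-D3(BJ)/def2-SVP in the gas phase. A single-point energy on the same geometries puts beside it a 79.0 kcal/mol barrier in electronic energy above the minimum at the reactant end of the path at ωB97M-V/def2-TZVP//B3LYP-D3(BJ)/def2-SVP in the gas phase. Set against this height, the blind forecast of 52.0 kcal/mol for the barrier in electronic energy above the minimum at the reactant end of the path at B3LYP-D3(BJ)/def2-SVP in the gas phase came out 23.9 kcal/mol too low.

Which of the two bonds to C4 moves at what place? For the old bond, C4-C9 reaches half of its change at 40% of the stretch of the path in which the bonds change. For the new one, C4-C5 reaches half of its change at 55% of that stretch. Regarding the sequence, the blind forecast that C4-C9 would change before C4-C5 along the path has the numbers leaning in its favour: they put C4-C9 ahead, though not by enough on every measure for a firm call.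

Next we look at the product end of the stretch, again at C4 and its two distances. By the calculation, 98% into the stretch of the path in which the bonds change, the electronic energy at B3LYP-D3(BJ)/def2-SVP in the gas phase stands at 47.6 kcal/mol above the minimum at the reactant end of the path; C4-C5 is 1.72 Å long (bond order 0.90), C4-C9 is 2.48 Å long (0.02).

What remains is the shape of the whole path. The blind forecast that the path would run in one stage holds: the path has a single stage.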